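`CC(C)[C@H:7](CC#N)[C:6](=O)[CH:2]=[N+:9]=[N-:1]`

I start with what is drawn. C6 is a carbonyl carbon. On one side it carries C7, a stereocentre bearing an isopropyl group and a cyanomethyl group. On the other side it carries C2, which has one hydrogen and the diazo unit of N9 and N1. The reaction as drawn is `CC(C)[C@H:7](CC#N)[C:6](=O)[CH:2]=[N+:9]=[N-:1]>>CC(C)[C@H:7](CC#N)[CH:2]=[C:6]=O.[N:9]#[N:1]`. I read the changes off it. C2-N9 breaks and dinitrogen leaves. C7-C6 breaks and C7-C2 forms. C6-C2 rises to a double bond, and N9-N1 rises to a triple bond. As drawn, from left to right, this step is a Wolff rearrangement.

How high is the climb? The forecaster reasoned that C7 would slide toward C2 as the nitrogen left. The forecaster pictured no free carbene on the way. It argued that this motion would keep the barrier beneath that of a plain loss of dinitrogen. The forecaster reasoned that the cyano group one carbon from C7 would slightly hold back its migration. It also expected some extra cost from the conformation that C7 would need to reach C2. On the energy of the whole step, the forecaster reasoned that the dinitrogen triple bond and the ketene would more than repay the bonds lost. It expected the step to run clearly downhill.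

I want a number now. Energies are given in electronic energy at ωB97M-V/def2-TZVP//B3LYP-D3(BJ)/def2-SVP in the gas phase, unless something else is named, and a barrier is counted from the reactant at its lowest located minimum. The calculation finds a barrier in electronic energy above the reactant at its lowest located minimum at ωB97M-V/def2-TZVP//B3LYP-D3(BJ)/def2-SVP in the gas phase that comes to 34.1 kcal/mol. The blind forecast of 28.0 kcal/mol for the barrier in electronic energy above the reactant at its lowest located minimum at ωB97M-V/def2-TZVP//B3LYP-D3(BJ)/def2-SVP in the gas phase was 6.1 kcal/mol too low.

I take the zero-point energy next, and the computed value is a barrier in electronic energy with zero-point energy above the reactant at its lowest located minimum at ωB97M-V/def2-TZVP//B3LYP-D3(BJ)/def2-SVP in the gas phase that comes to 30.6 kcal/mol. Enthalpy comes after it, with a barrier in enthalpy above the reactant at its lowest located minimum at ωB97M-V/def2-TZVP//B3LYP-D3(BJ)/def2-SVP in the gas phase that comes to 31.2 kcal/mol. The free energy of activation is the standard free-energy difference between the saddle point and the reactant, the quantity that enters the rate constant. The harmonic treatment has a barrier in free energy (harmonic, 1 atm) above the reactant at its lowest located minimum at ωB97M-V/def2-TZVP//B3LYP-D3(BJ)/def2-SVP in the gas phase that comes to 29.6 kcal/mol. Treating the low modes after Grimme brings a barrier in free energy (low modes after Grimme, 1 atm) above the reactant at its lowest located minimum at ωB97M-V/def2-TZVP//B3LYP-D3(BJ)/def2-SVP in the gas phase that comes to 29.8 kcal/mol. Then the standard state changes, and the harmonic treatment has a barrier in free energy (harmonic, 1 M) above the reactant at its lowest located minimum at ωB97M-V/def2-TZVP//B3LYP-D3(BJ)/def2-SVP in the gas phase that comes to 29.6 kcal/mol. The low-mode treatment there has a barrier in free energy (low modes after Grimme, 1 M) above the reactant at its lowest located minimum at ωB97M-V/def2-TZVP//B3LYP-D3(BJ)/def2-SVP in the gas phase that comes to 29.8 kcal/mol.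

Now I turn to the level of theory. On the geometries optimised at B3LYP-D3(BJ)/def2-SVP, the saddle point's and those of the minima on both sides, the barrier in electronic energy above the reactant at its lowest located minimum in the gas phase comes to 43.7 kcal/mol at B3LYP-D3(BJ)/def2-SVP, 40.9 kcal/mol at B3LYP-D3(BJ)/6-31G(d), 38.5 kcal/mol at B3LYP-D3(BJ)/def2-TZVP, 44.6 kcal/mol at ωB97X-D/def2-SVP and 34.1 kcal/mol at ωB97M-V/def2-TZVP. Next I set each one against the level of the geometry. To begin with, in electronic energy in the gas phase, the change from B3LYP-D3(BJ)/def2-SVP to B3LYP-D3(BJ)/6-31G(d)//B3LYP-D3(BJ)/def2-SVP lowers the barrier, counted from the reactant at its lowest located minimum, by 2.8 kcal/mol. Next, in electronic energy in the gas phase, the change from B3LYP-D3(BJ)/def2-SVP to B3LYP-D3(BJ)/def2-TZVP//B3LYP-D3(BJ)/def2-SVP lowers the barrier, counted from the reactant at its lowest located minimum, by 5.2 kcal/mol. Then, in electronic energy in the gas phase, the change from B3LYP-D3(BJ)/def2-SVP to ωB97X-D/def2-SVP//B3LYP-D3(BJ)/def2-SVP moves the barrier, counted from the reactant at its lowest located minimum, by 0.9 kcal/mol, which counts as about the same.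

Continuum solvent comes last. Going from the gas phase to a conductor-like polarizable continuum model of acetonitrile at B3LYP-D3(BJ)/def2-SVP, in electronic energy, moves the barrier, counted from the reactant at its lowest located minimum, by 0.2 kcal/mol, which counts as about the same. Then going from the gas phase to the SMD (solvation model based on density) continuum model of acetonitrile at B3LYP-D3(BJ)/def2-SVP, in electronic energy, moves the barrier, counted from the reactant at its lowest located minimum, by 0.3 kcal/mol, which counts as about the same. I change the solvent. Going from the gas phase to a conductor-like polarizable continuum model of toluene at B3LYP-D3(BJ)/def2-SVP, in electronic energy, moves the barrier, counted from the reactant at its lowest located minimum, by 0.2 kcal/mol, which counts as about the same. Then going from the gas phase to the SMD (solvation model based on density) continuum model of toluene at B3LYP-D3(BJ)/def2-SVP, in electronic energy, moves the barrier, counted from the reactant at its lowest located minimum, by 0.8 kcal/mol, which counts as about the same.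

Where does the step lead? The path shows a -22.5 kcal/mol reaction energy in electronic energy between the minima at the two ends of the path at B3LYP-D3(BJ)/def2-SVP in the gas phase. It also shows a -32.9 kcal/mol reaction energy in electronic energy between the minima at the two ends of the path at ωB97M-V/def2-TZVP//B3LYP-D3(BJ)/def2-SVP in the gas phase. The step has a -32.2 kcal/mol reaction energy in electronic energy between the separate, relaxed molecules of the two sides at ωB97M-V/def2-TZVP//B3LYP-D3(BJ)/def2-SVP in the gas phase. The blind forecast of -22.0 kcal/mol for the reaction energy in electronic energy between the separate, relaxed molecules of the two sides at ωB97M-V/def2-TZVP//B3LYP-D3(BJ)/def2-SVP in the gas phase was 10.2 kcal/mol too high.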